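`C[C:5](=O)[O:1]/[CH:8]=[N:9]/c1ccccc1>>C[C:5](=O)[N:9](c1ccccc1)[CH:8]=[O:1]`

`C/[N:9]=[CH:8]/[O:1][C:5](C)=O>>C[N:9]([CH:8]=[O:1])[C:5](C)=O`

Taken from left to right as drawn, the one reaction is a Mumm rearrangement and so is the other.

The single change between the two structures is the group on N9: the phenyl member carries a phenyl ring there, bonded through a ring carbon, and the methyl member carries a methyl group. The left-hand side of each reaction is one molecule in which an acetyl group, with its carbonyl carbon C5, is attached to O1. O1 is bonded to C8, which bears one hydrogen and is joined to N9 by a double bond. The right-hand side is again one molecule, in which N9 carries three groups: the acetyl group through C5, a formyl group through C8, and the group that differs between the members. In both reactions, N9-C5 forms and O1-C5 breaks. C8-O1 rises to a double bond, and C8-N9 drops to a single bond. The phenyl ring of the one member and the methyl group of the other are bonded directly to N9 on both sides, which places the changed group on an atom whose bonds change. C8 stands next to N9 on both sides, and C5 stands next to N9 on the right-hand side alone.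

Structures are not part of the comparison: reactants and products are the gas-phase ones in both media; for both members the reaction energy is taken between the reactant and the product, each at its lowest located minimum, right-hand side less left-hand side; lower means more negative or less positive, and a lower member is named only where the two differ by more than 1.0 kcal/mol; the four reaction energies are electronic energies, computed at B3LYP-D3(BJ)/def2-SVP.

In the gas phase the reaction energy of the phenyl member is -17.5 kcal/mol and that of the methyl member -22.1 kcal/mol; the methyl member's reaction energy is the lower of the two, by 4.6 kcal/mol.

Taken in a conductor-like polarizable continuum model of toluene, the reaction energy is -18.5 kcal/mol in the phenyl member's case and -22.7 kcal/mol in the methyl member's: a difference of 4.2 kcal/mol, and the methyl member lies lower.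

The difference, the methyl member's reaction energy less the phenyl member's, is what a formal exchange would cost or give: the methyl member's reaction forwards together with the phenyl member's backwards.

The phenyl member's reaction energy shifts by -1.0 kcal/mol between the gas phase and the conductor-like model of toluene; the methyl member's shifts by -0.6 kcal/mol; with its sign, the difference is -4.6 kcal/mol before and -4.2 kcal/mol after the change, 0.4 kcal/mol apart.

From 109 reactions of this class 136 pairs were formed and counted: a reaction energy shifts by 0.5 kcal/mol in the median, a difference by 0.3 kcal/mol (sizes only); eight in ten differences change by 0.6 kcal/mol at most; a lower member is named in the gas phase in 96 pairs; in the conductor-like model of toluene that member stays lower in 93, gives way in none, and the call is too close in 3; this pair is part of that count.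

For a pair of the class that was not counted, the difference in the gas phase serves as the estimate in the conductor-like model of toluene, to within 0.6 kcal/mol eight times out of ten; in 93 of the 96 ranked pairs the lower member stays the same; one reaction energy alone shifts by 0.5 kcal/mol in the median, more than the 0.3 kcal/mol of a difference but short of double; agreement between the two settings is counted; the accuracy of the continuum model is a separate matter.

This pair's own difference changes by 0.4 kcal/mol between the two settings, within the rule's 0.6 kcal/mol; and the methyl member keeps the lower reaction energy from the gas phase to the conductor-like model of toluene.

How often such an estimate holds was counted on some computed cases of the class; for further cases it may hold less often.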